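`F[C@H:4]1[CH:3]=[CH:6][O:7]1`

Bonds to make and break: O7-C4, O7-C6, C3-C4 and C6-C3, labels as in `F[C@H:4]1[CH:3]=[CH:6][O:7]1>>F/[CH:4]=[CH:3]\[CH:6]=[O:7]`. The step drawn here, read from left to right, is a four-electron ring opening of a 2H-oxete.

The reactant is a neutral four-membered ring of C4, C3, C6 and O7. C4 is the saturated ring carbon: it is bonded to C3 and O7, bears one fluorine and one hydrogen, and is a stereocentre, drawn as one configuration. C3 and C6 each bear one hydrogen and are joined by the ring's double bond. O7 is the ring oxygen, with single bonds to C4 and C6. Fluorine is the one substituent on the ring, and it stands on a reacting atom.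

Now the changes, bond by bond. O7-C4 breaks, and this is the one bond of the step that is lost; that opens the ring. O7-C6 rises to a double bond. C3-C4 rises to a double bond. C6-C3 drops to a single bond. The chain O7, C6, C3, C4 stays linked throughout, and fluorine and the three hydrogens stay on the atoms that carry them.

The product `[O:7]=[CH:6]/[CH:3]=[CH:4]\F` is an open-chain aldehyde. C6 now bears the carbonyl oxygen O7 and its hydrogen, and C4 bears fluorine and hydrogen at the end of the new C3-C4 double bond, drawn with fluorine and C6 on the same side. The stereocentre at C4 is gone.

The geometries come from B3LYP-D3(BJ)/def2-SVP; the barriers, electronic energies in the gas phase, count from the reactant at its lowest located minimum. At B3LYP-D3(BJ)/def2-SVP this step's barrier is 29.7 kcal/mol, at B3LYP-D3(BJ)/def2-TZVP 28.6 kcal/mol: a move by -1.1 kcal/mol. The 206 steps of its class computed alike show -1.8 kcal/mol in the median for that change, eight of ten between -2.4 kcal/mol and -1.3 kcal/mol: this step lies over the upper end of that span. In eight of ten or more of these steps the class's median, added to the barrier at B3LYP-D3(BJ)/def2-SVP, gave the barrier at B3LYP-D3(BJ)/def2-TZVP to within 0.6 kcal/mol: on a next step of the class computed alike allow for that much. For this step the sum did not come within the allowance: 27.9 kcal/mol, 0.7 kcal/mol from its barrier at B3LYP-D3(BJ)/def2-TZVP.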